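In `C[O:3][C:1]Cc1cccc(F)c1.C[SiH3:4]>>C[O:3][C@@H:1](Cc1cccc(F)c1)[SiH2:4]C`, the groups on the reacting atoms can be read straight off the drawing. C1 has two neighbours and carries no hydrogen: O3, which bears a methyl group, and a methylene carbon, which leads to a benzene ring with a fluorine meta to that link. Si4 carries a methyl group and three hydrogens, one of them named H4.

The step drawn here, read from left to right, is an insertion of a singlet carbene into the Si-H bond of a hydrosilane.

The left side holds two molecules: the carbene `C[O:3][C:1]Cc1cccc(F)c1` and methylsilane, `C[SiH3:4]`. The right side holds one molecule, `C[O:3][C@@H:1](Cc1cccc(F)c1)[SiH2:4]C`, a silane joined through Si4 to the carbon that bears the methoxy group. On that side, C1-Si4 and C1-H4 are new bonds, and the Si4-H4 bond is gone. H4 passes from Si4 to C1. C1 now has four different neighbours: the former H4, O3, Si4 and the methylene carbon. The product is drawn as one mirror-image form at C1. Si4 now carries C1, a methyl group and two hydrogens.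

Only the level of the energy changes: the geometries are those of B3LYP-D3(BJ)/def2-SVP; electronic energies in the gas phase are used throughout; a reaction energy is the difference between the separate, relaxed molecules of the two sides. At B3LYP/def2-SVP this step's reaction energy is -67.7 kcal/mol; at B3LYP-D3(BJ)/def2-SVP it is -75.4 kcal/mol; that is a shift of -7.7 kcal/mol. Among the 39 steps counted for this class, the same change of level shifts the reaction energy by -6.7 kcal/mol in the median, by -8.3 kcal/mol to -5.0 kcal/mol in eight of ten; among those counted, this step lies inside that span. On a further step of the class, take 6.7 kcal/mol off its reaction energy at B3LYP/def2-SVP to estimate the one at B3LYP-D3(BJ)/def2-SVP, with a margin of 1.7 kcal/mol (how far the span above reaches from its median); such a margin covers the move from one level to the other and says nothing of the error left at the second. For this step the rule yields -67.7 kcal/mol less 6.7 kcal/mol, that is -74.4 kcal/mol; the value computed at B3LYP-D3(BJ)/def2-SVP is -75.4 kcal/mol, a gap of 1.0 kcal/mol, inside the margin.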